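As drawn in `COc1ccc(/[CH:9]=[N+:2](/C)[O-:8])cc1.C[C:6]#[CH:4]>>COc1ccc([C@@H:9]2[N:2](C)[O:8][CH:4]=[C:6]2C)cc1`, the carbon end of the nitrone, C9, carries one hydrogen and a phenyl ring with a methoxy group para to C9, while the neighbouring nitrogen N2 carries a methyl group and the oxygen O8. The other molecule is propyne, a terminal alkyne: its internal carbon C6 bears a methyl group and its terminal carbon C4 bears one hydrogen. N2 holds a formal positive charge and O8 a formal negative charge, C9 is joined to N2 by a double bond, and C6 and C4 share a triple bond. The three atoms C9, N2 and O8 of the nitrone meet the two alkyne carbons. C9-C6 forms at the methyl-bearing end of the alkyne, and O8-C4 forms at its hydrogen-bearing end. C9-N2 drops to a single bond and C6-C4 drops to a double bond, and no bond breaks as drawn. The product is a neutral ring of five atoms, closed by the two new bonds, in which C9 is now a stereocentre and the formal charges on N2 and O8 are gone.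

43 reactions that we have computed ourselves make up a card (the numbers of one class's reactions, counted together) of this reaction's class: each is, as drawn, a 1,3-dipolar cycloaddition of a nitrone to an alkyne; without exception they pair a nitrone with a terminal alkyne; the card takes, of each reaction, the path that bonds the substituted carbon of the alkyne to the carbon end of the dipole. Among the card's reactions the group on the nitrone's carbon and the group on the triple bond change; that is all in which they differ as drawn. Measured from the separated molecules, every barrier here is an electronic energy at ωB97M-V/def2-TZVP//B3LYP-D3(BJ)/def2-SVP in the gas phase. The barriers on the card centre on a median of 9.8 kcal/mol and, for eight of ten, stay between 7.8 kcal/mol and 16.5 kcal/mol. The card checks itself: one member is left out and estimated by the median of the rest, and so each in turn; the mean miss is 2.6 kcal/mol, and for 53% of the members the estimate comes within two kcal/mol. Made without this reaction, the estimate is 9.6 kcal/mol. Computed, this reaction's barrier comes to 18.3 kcal/mol. Among the card's barriers this one lies over the upper end of the span that holds eight of ten. The estimate stands 8.7 kcal/mol too low, which is larger than the 2.6 kcal/mol that the card errs by on the mean. At the saddle point, C9-C6 measures 2.22 Å to 2.32 Å in eight of ten of the card's reactions, 2.25 Å by the card's estimate and 2.22 Å in the calculation; O8-C4 measures 1.95 Å to 2.09 Å in eight of ten of the card's reactions, 2.02 Å by the card's estimate and 2.03 Å in the calculation.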